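Let us begin with what we can draw on the board. We have two pairs of molecules: `C#[N+][CH2-]` with `C=C(C)[N+](=O)[O-]`, and `[CH2-][N+]#CC` with the same alkene. The hydrogen member runs as `[CH:7]#[N+:6][CH2-:3].C[C:4]([N+](=O)[O-])=[CH2:9]>>C[C@:4]1([N+](=O)[O-])[CH:7]=[N:6][CH2:3][CH2:9]1`, and the methyl member runs as `C[C:7]#[N+:6][CH2-:3].C[C:4]([N+](=O)[O-])=[CH2:9]>>C[C:7]1=[N:6][CH2:3][CH2:9][C@@:4]1(C)[N+](=O)[O-]`. The one thing that differs is the group on C7: hydrogen in one member, methyl in the other. C7 is a reacting atom: the group sits directly on a carbon that gains a bond. Two bonds form, C7-C4 and C3-C9. C4 carries a methyl group and a nitro group, while C3 and C9 are both methylene ends. Each product holds a five-membered ring. In both drawings N6 stands between C7 and C3.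

Before any number, we can ask what a forecaster made of these structures. The forecaster reasoned that the main attack would come from C3 at C9. It reasoned that a methyl group on C7 would meet added repulsion at the carbon bearing methyl and nitro. The forecaster judged that the electronic gain from that methyl group should be weak. It argued that the gas phase would leave the repulsion undamped and that repulsion should outweigh the gain. The forecaster expected the hydrogen member to have the lower barrier; it also guessed a size for the gap.

What follows is electronic energy at ωB97M-V/def2-TZVP on geometries from B3LYP-D3(BJ)/def2-SVP in the gas phase wherever nothing else is named, with each barrier counted from the separated molecules. The blind forecast that the hydrogen member would have the lower barrier does not hold: the barrier in electronic energy above the separated molecules at ωB97M-V/def2-TZVP//B3LYP-D3(BJ)/def2-SVP in the gas phase for the methyl member, -1.2 kcal/mol, is lower than that for the hydrogen member, 2.2 kcal/mol. On the size of the gap, the blind forecast of 1.5 kcal/mol for the gap by which the hydrogen member would lie below the other, both barriers taken in electronic energy above the separated molecules at ωB97M-V/def2-TZVP//B3LYP-D3(BJ)/def2-SVP in the gas phase, came out 4.9 kcal/mol too large. Read from member to member, the barrier in electronic energy above the separated molecules at ωB97M-V/def2-TZVP//B3LYP-D3(BJ)/def2-SVP in the gas phase of the methyl member lies 3.4 kcal/mol below that of the hydrogen member.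

Now we go to the two transition states and take the new bonds one at a time, with the hydrogen and methyl members side by side at each question. Bond orders are Wiberg bond orders in the IAO basis, at B3LYP-D3(BJ)/def2-SVP. The transition state is early in both members.

The group sits on C7. The bond to ask about next is C7-C4. The share of its change in bond order that C7-C4 has made at the transition state of the methyl member, 12%, is smaller than that at the transition state of the hydrogen member, 19%. Then the other forming bond: the share of its change in bond order that C3-C9 has made at the transition state of the hydrogen member, 27%, and that at the transition state of the methyl member, 23%, are about the same. For the pair of them, the mean share of their change in bond order that the two forming bonds have made at the transition state of the hydrogen member, 23%, is larger than that at the transition state of the methyl member, 17%.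

How evenly do the two new bonds change? The synchronicity at the transition state of the methyl member, 0.68, is smaller than that at the transition state of the hydrogen member, 0.82.

Where does each step end, once the ring has closed? The reaction energy in electronic energy between the separate, relaxed molecules of the two sides at ωB97M-V/def2-TZVP//B3LYP-D3(BJ)/def2-SVP in the gas phase for the methyl member, -78.7 kcal/mol, is lower than that for the hydrogen member, -75.9 kcal/mol.

A second pair of barriers belongs on the board: the barrier in electronic energy above the separated molecules at B3LYP-D3(BJ)/def2-SVP in the gas phase for the methyl member, -5.3 kcal/mol, is lower than that for the hydrogen member, -0.7 kcal/mol.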